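`CS[C:7](=[S:6])[O:4][C:2]1(C(F)F)CC[CH2:5]1`

Which bonds change in this reaction, and how high is the climb?

Look at the groups on the reacting atoms. C2 belongs to a four-membered ring, and it carries a difluoromethyl group and O4. C5 is its neighbour in that ring and carries H5. O4 is bonded to C7, and C7 bears a methylthio group and a double bond to S6. Here is the step as drawn: `CS[C:7](=[S:6])[O:4][C:2]1(C(F)F)CC[CH2:5]1>>CS[C:7]([SH:6])=[O:4].FC(F)[C:2]1=[CH:5]CC1`.

The step drawn here, read from left to right, is a Chugaev elimination.

Reading the two sides, H5-S6 forms, while H5-C5 and C2-O4 break. In the drawing C5-C2 rises to a double bond, O4-C7 rises to a double bond and C7-S6 drops to a single bond. The reacting atoms form a ring of six atoms at the transition state.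

From the structures alone the forecaster pictured one concerted event with no intermediate. The forecaster reasoned that a tertiary carbon would let C2-O4 stretch ahead of the hydrogen transfer, so C2-O4 should change before H5-C5. The forecaster argued that a cyclobutene would offer a weak driving force, and it concluded that the transition state would sit near the middle of the path. The forecaster expected the cyclobutene and the difluoromethyl group on C2 to add to the barrier, and it expected the tertiary centre to take some away.

Now for the path itself: here the level is B3LYP-D3(BJ)/def2-SVP in the gas phase, energies are told in electronic energy and a barrier is measured from the minimum at the reactant end of the path, save where something else is named. The bond orders are of Wiberg's kind, in the IAO basis.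

Take H5-S6, H5-C5 and C2-O4 as the bonds to watch. 24% of the way along the stretch of the path in which the bonds change, the electronic energy at B3LYP-D3(BJ)/def2-SVP in the gas phase lies 25.4 kcal/mol above the minimum at the reactant end of the path; H5-S6 measures 2.11 Å (bond order 0.08), H5-C5 measures 1.11 Å (0.84), C2-O4 measures 1.81 Å (0.63).

On the shape of the path: the blind forecast that the path would run in one stage holds: the path has a single stage.

Where does the transition state lie? 57% of the stretch of the path in which the bonds change lies before the transition state. The blind forecast that the transition state would be central holds: judged by how far the bond changes have come at the transition state, 49% on average (under 40% early, over 60% late), the transition state is central; the per cent of the stretch says where it lies on the way, which is another measure.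

Do C2-O4 and H5-C5 change together or one after the other? The blind forecast that C2-O4 would change before H5-C5 along the path holds: along the path C2-O4 changes before H5-C5. Bond by bond, C2-O4 reaches half of its change at 40% of the stretch of the path in which the bonds change; H5-C5 reaches half of its change at 61% of that stretch, and H5-S6 reaches half of its change at 63% of that stretch.

How high is the climb? The calculation gives a 40.7 kcal/mol barrier above the minimum at the reactant end of the path, in electronic energy at ωB97M-V/def2-TZVP//B3LYP-D3(BJ)/def2-SVP in the gas phase. Beside it stands a 34.7 kcal/mol barrier above the minimum at the reactant end of the path, in electronic energy at B3LYP-D3(BJ)/def2-SVP in the gas phase. The blind forecast of 37.0 kcal/mol for the barrier in electronic energy above the minimum at the reactant end of the path at B3LYP-D3(BJ)/def2-SVP in the gas phase lies 2.3 kcal/mol over the calculated value.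

Now look once more at H5-S6 and C2-O4, beyond the transition state. 99% of the way along the stretch of the path in which the bonds change, the electronic energy at B3LYP-D3(BJ)/def2-SVP in the gas phase lies 20.6 kcal/mol above the minimum at the reactant end of the path; H5-S6 measures 1.36 Å (bond order 0.91), H5-C5 measures 1.95 Å (0.05), C2-O4 measures 2.43 Å (0.03). The path goes on beyond the point at 99% of that stretch: the energy there is still 11.8 kcal/mol above the minimum at the product end of the path. The step has a reaction energy that comes to 8.8 kcal/mol between the minima at the two ends of the path, in electronic energy at B3LYP-D3(BJ)/def2-SVP in the gas phase.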